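Let's start with the ring, and you need nothing but the drawing for this. Here is the reaction: `COC(=O)[C:8]1=[CH:7][CH:4]=[CH:5][C@@H:2]1[SiH3:6]>>COC(=O)[C:8]1=[CH:2][C@@H:5]([SiH3:6])[CH:4]=[CH:7]1`. What sits on the reacting atoms? C2 carries the silyl group and a hydrogen. C8, its ring neighbour, carries the methyl ester group. C5, the other ring neighbour of C2, carries a hydrogen. The ring has five atoms, all of them carbon.

What has to change? The Si6-C2 bond breaks and the Si6-C5 bond forms. C2-C8 rises to a double bond, and C4-C7 rises to a double bond. C5-C4 drops to a single bond, and C7-C8 drops to a single bond.

As drawn, from left to right, this step is a [1,5]-sigmatropic shift of a silyl group around a cyclopentadiene ring.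

The saddle point and the minima on both sides were optimised at B3LYP-D3(BJ)/def2-SVP, and every other level here is a single point on those geometries. So what is open? How high is the barrier, and how far does its number differ from one level to the next? What follows is electronic energy at B3LYP-D3(BJ)/def2-SVP in the gas phase wherever nothing else is named, with each barrier counted from the reactant at its lowest located minimum.

Take the shifts first. Begin with the level that keeps the basis set: in electronic energy in the gas phase, the change from B3LYP-D3(BJ)/def2-SVP to B3LYP/def2-SVP//B3LYP-D3(BJ)/def2-SVP moves the barrier, counted from the reactant at its lowest located minimum, by 0.1 kcal/mol, which counts as about the same. Next, the part of the name behind the slash changes: in electronic energy in the gas phase, the change from B3LYP-D3(BJ)/def2-SVP to B3LYP/6-31G(d)//B3LYP-D3(BJ)/def2-SVP moves the barrier, counted from the reactant at its lowest located minimum, by 0.2 kcal/mol, which counts as about the same. Then both parts of the name change: in electronic energy in the gas phase, the change from B3LYP-D3(BJ)/def2-SVP to ωB97X-D/6-311+G(d,p)//B3LYP-D3(BJ)/def2-SVP moves the barrier, counted from the reactant at its lowest located minimum, by 0.6 kcal/mol, which counts as about the same.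

And the barriers themselves? Keep the same order, and start from the geometry's own level. There you have a barrier in electronic energy above the reactant at its lowest located minimum at B3LYP-D3(BJ)/def2-SVP in the gas phase that comes to 14.7 kcal/mol. Keeping the basis set, you arrive at a barrier in electronic energy above the reactant at its lowest located minimum at B3LYP/def2-SVP//B3LYP-D3(BJ)/def2-SVP in the gas phase that comes to 14.5 kcal/mol. With the part behind the slash changed, you have a barrier in electronic energy above the reactant at its lowest located minimum at B3LYP/6-31G(d)//B3LYP-D3(BJ)/def2-SVP in the gas phase that comes to 14.4 kcal/mol. With both parts changed, you reach a barrier in electronic energy above the reactant at its lowest located minimum at ωB97X-D/6-311+G(d,p)//B3LYP-D3(BJ)/def2-SVP in the gas phase that comes to 14.0 kcal/mol.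

What about the two sides of the step, the ring with silicon on C2 and the ring with silicon on C5? Again, start from the geometry's own level. The calculation has a reaction energy in electronic energy between the separate, relaxed molecules of the two sides at B3LYP-D3(BJ)/def2-SVP in the gas phase that comes to 2.3 kcal/mol. Keeping the basis set, you arrive at a reaction energy in electronic energy between the separate, relaxed molecules of the two sides at B3LYP/def2-SVP//B3LYP-D3(BJ)/def2-SVP in the gas phase that comes to 1.6 kcal/mol. With the part behind the slash changed, you have a reaction energy in electronic energy between the separate, relaxed molecules of the two sides at B3LYP/6-31G(d)//B3LYP-D3(BJ)/def2-SVP in the gas phase that comes to 1.4 kcal/mol. With both parts changed, you reach a reaction energy in electronic energy between the separate, relaxed molecules of the two sides at ωB97X-D/6-311+G(d,p)//B3LYP-D3(BJ)/def2-SVP in the gas phase that comes to 1.4 kcal/mol.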